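Student: How high is the barrier for this step, and how far does the number differ from one level of theory to another?

Tutor: Let us start from what sits on the reacting atoms in `CC[S@:8](=O)c1c(F)c(F)c(F)c(F)c1F.FC(F)(F)[C:7](=[O:6])[O:5][OH:1]>>CC[S:8](=O)(c1c(F)c(F)c(F)c(F)c1F)=[O:1].FC(F)(F)[C:7]([OH:6])=[O:5]`. S8 carries an ethyl group, a pentafluorophenyl ring and one oxygen already. O1 belongs to the peracid and is bonded to H1 and to O5, and O5 is joined to C7, which bears O6 and a trifluoromethyl group. Reading across the arrow, S8-O1 forms, O1-O5 breaks, O1-H1 breaks and H1-O6 forms, so the hydrogen ends up on O6. On the acid side, C7-O6 drops to a single bond and O5-C7 rises to a double bond.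

The step drawn here, read from left to right, is an oxidation of a sulfoxide to a sulfone by a peracid. The barrier is computed for the neutral sulfoxide and the neutral peracid in the gas phase, so it gives no rate, and this step alone does not show how a sulfoxide compares with its sulfide.

The structures were optimised at B3LYP-D3(BJ)/def2-SVP in gas phase: the saddle point and the minima on both sides. The other two levels are single points on those geometries. What barrier does each level give on these structures? And how large is the shift against the geometry's own level?

One convention before any energy: unless the sentence names something else, read every energy as electronic energy at B3LYP-D3(BJ)/def2-SVP in the gas phase and every barrier as measured from the separated molecules. The optimised saddle point carries a 5.7 kcal/mol barrier above the separated molecules, in electronic energy at B3LYP-D3(BJ)/def2-SVP in the gas phase. The first single point, with another basis set, shows a 4.7 kcal/mol barrier above the separated molecules, in electronic energy at B3LYP-D3(BJ)/6-31G(d)//B3LYP-D3(BJ)/def2-SVP in the gas phase. The second, with another functional and another basis set, gives an 18.6 kcal/mol barrier above the separated molecules, in electronic energy at M06-2X/6-311+G(d,p)//B3LYP-D3(BJ)/def2-SVP in the gas phase.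

Now the two sides of the arrow, taken in the same order. For the reaction energy, the calculation has a -53.8 kcal/mol reaction energy between the separate, relaxed molecules of the two sides, in electronic energy at B3LYP-D3(BJ)/def2-SVP in the gas phase. The first single point shows a -55.8 kcal/mol reaction energy between the separate, relaxed molecules of the two sides, in electronic energy at B3LYP-D3(BJ)/6-31G(d)//B3LYP-D3(BJ)/def2-SVP in the gas phase. The second gives a -57.1 kcal/mol reaction energy between the separate, relaxed molecules of the two sides, in electronic energy at M06-2X/6-311+G(d,p)//B3LYP-D3(BJ)/def2-SVP in the gas phase.

That leaves the shift you asked about. Going from B3LYP-D3(BJ)/def2-SVP to M06-2X/6-311+G(d,p)//B3LYP-D3(BJ)/def2-SVP, in electronic energy in the gas phase, raises the barrier, counted from the separated molecules, by 12.9 kcal/mol. Outside that comparison, for steps of this kind the more reliable ωB97M-V/def2-TZVP puts the reaction energy about 14 kcal/mol lower than M06-2X/6-311+G(d,p) does, which would make it about -71 kcal/mol for this step. ωB97M-V/def2-TZVP also gives this step a barrier of 17.1 kcal/mol, though there it is not clearly the better level.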